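What does it take to turn `c1n[cH:6][n:8][n:3][cH:5]1.c1cncc([C:2]#[CH:4])c1>>c1cncc(-[c:2]2[cH:5]cn[cH:6][cH:4]2)c1.[N:3]#[N:8]` into its products, and what barrier do two kinds of calculation give for the step?

Two bonds have to be made, C5-C2 and C6-C4, and two have to be broken, C5-N3 and N8-C6. The step drawn here, read from left to right, is a Diels-Alder reaction of a triazine or pyridazine with an alkyne in which dinitrogen leaves in the same kinetic step. From the saddle point the path followed at this level leads down to the aromatic ring and dinitrogen and passes the bicyclic adduct's geometry without stopping at a minimum.

Now the molecules. One partner, `c1[cH:5][n:3][n:8][cH:6]n1`, is a six-membered ring of three nitrogens and three carbons. N3 and N8 stand next to each other in it. C5 is bonded to N3 and C6 to N8, and each of these two carbons bears one hydrogen; the third ring nitrogen is bonded to C6. The other partner, `[CH:4]#[C:2]c1cccnc1`, is a pyridine ring carrying an alkyne. C2 is bonded to a ring carbon separated from the ring nitrogen by one carbon, and C4 is the alkyne's end, with one hydrogen. N3 and N8 leave as dinitrogen, joined by a triple bond. New in the product is a pyridine ring holding C2, C4, C5 and C6, with its nitrogen opposite C2. C2 now bears the alkyne partner's pyridine ring, and C4, C5 and C6 bear one hydrogen each.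

Counted from the separated molecules: electronic energies, gas phase, geometries from B3LYP-D3(BJ)/def2-SVP throughout. The barrier of this step: 28.7 kcal/mol at B3LYP/def2-SVP; 20.2 kcal/mol at B3LYP-D3(BJ)/def2-SVP; the move, -8.5 kcal/mol. Computed alike, 296 steps of its class show a median move of -10.0 kcal/mol; eight of ten are found in the span from -11.9 kcal/mol to -8.5 kcal/mol: this step lies at the upper edge of that span. The class's median added to the barrier at B3LYP/def2-SVP estimates the barrier at B3LYP-D3(BJ)/def2-SVP for a next step computed alike, 1.9 kcal/mol being the allowance: in eight of ten cases or more a counted step stayed within the allowance. Left as they are, this step's two barriers are 8.5 kcal/mol apart; the class's median added gives a sum of 18.7 kcal/mol, 1.5 kcal/mol away: within the allowance. This step is one of the 296 steps counted.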